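Notes on this step, for later use. Start from the drawn structures: `C=C1CC[C@@H]2[C@](C)(CO)[C@H]([OH:3])CC[C@@]2(C)[C@@H]1CCOC(=O)c1cccnc1.CC(C)[C:6](=O)[n+:5]1ccc(N2CCCC2)cc1.CC(C)[C:2](=O)[O-:8]>>C=C1CC[C@@H]2[C@](C)(CO)[C@H]([O:3][C:6](=O)C(C)C)CC[C@@]2(C)[C@@H]1CCOC(=O)c1cccnc1.CC(C)[C:2](=O)[OH:8].c1c[n:5]ccc1N1CCCC1`.

The substrate carries two hydroxyl groups. The labelled one, O3-H3, stands on a ring carbon, and the other belongs to a hydroxymethyl group on the neighbouring quaternary carbon. The isobutyryl pyrrolidinopyridinium has its acyl carbon C6 on the ring nitrogen N5, which bears the formal positive charge. The isobutyrate bears the formal negative charge on O8. O3-C6 forms, H3-O8 forms, C6-N5 breaks and O3-H3 breaks. In the products O3 carries the isobutyryl group, the former H3 stands on O8 in isobutyric acid, and N5 is the neutral ring nitrogen of the pyrrolidinopyridine. The drawing shows an acyl transfer from an acyl pyridinium ion to an alcohol, with a carboxylate taking the proton.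

The forecaster had the drawings, the changing bonds, the method and what was asked, and no number. The forecaster pictured a tight ion pair at the reactant side. In the forecaster's view charge attraction would strongly stabilise this pair in the gas phase and reaching the transition state would require reorganising it. The forecaster judged the acylpyridinium a very good electrophile. The forecaster reasoned that the pyrrolidine donor would reduce that electrophilicity somewhat. The forecaster thought that charge annihilation would give a strong driving force. Hindrance at the hydroxyl carbon and the branched acyl carbon should raise the barrier a little.

For the proton, the forecaster reasoned that an alkoxide was far more basic than a carboxylate in the gas phase. The forecaster concluded that proton transfer should be concerted with the addition of O3 to C6. The forecaster thought that the oxonium-like oxygen would become very acidic as the O3-C6 bond developed. The proton should then lie beyond the midpoint toward the carboxylate at the transition state. H3-O8 was expected to be slightly shorter than O3-H3, and both were expected to be clearly stretched.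

Now the height of the step. Gas-phase electronic energy is meant, measured from the starting minimum; at the reactant end the molecules lie together as one complex. OrbMol v2 (a neural network potential) provided the structures and energies. The potential stands in for ωB97M-V/def2-TZVPD. A small network taught on related steps at the potential's target DFT level corrected each electronic energy. The calculation arrives at a 5.7 kcal/mol barrier. The blind guess of 14.0 kcal/mol for the barrier ended up 8.3 kcal/mol too high. For the step as a whole there is an energy of reaction of -19.6 kcal/mol, between the minima at either end, the products lying together as one complex. A single conformer and arrangement of the partners was followed, and a lower one may exist.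

On to the bonds, picture by picture. The reactant has O3-H3 at 0.99 Å at the reactant end of the path and C6-N5 measuring 1.47 Å at the reactant end. The product has O3-C6 measuring 1.37 Å at the path's end and H3-O8 measuring 0.98 Å at the path's product end. Around C6 the saddle point has an O3-C6 length of 1.97 Å in the transition state beside C6-N5 at 1.54 Å in the transition structure.

GFN2-xTB supplied the Wiberg bond orders. Around C6 the optimised structure shows O3-C6 with a bond order of 0.31 at the transition state and C6-N5 with a bond order of 0.81. In the isobutyrate part there is C2-O8 with a bond order of 1.32. At H3 the computed picture has H3-O8 with a bond order of 0.45 and O3-H3 with a bond order of 0.37.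

Last, the two lengths at the proton. On the isobutyrate side the saddle point has H3-O8 at 1.19 Å in the transition structure. The guess of 1.13 Å for H3-O8 was 0.06 Å too short. On the substrate side there is O3-H3 measuring 1.22 Å at the saddle point. The forecast of 1.29 Å for O3-H3 lay 0.07 Å too long. Electronic energies contain no zero-point energy, and a hydrogen moves in this step. The path ends with the pyridine off the carbon, and a shallow adduct in between cannot be ruled out at the reference level.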